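What does the barrier do when the carbon of a nitrile oxide carries chlorine in place of a methyl group, with the same alkyne partner bearing boron?

Let us begin with what the drawing tells you. The chloro member is `Cl[C:9]#[N+:8][O-:1].COB(OC)[C:4]#[CH:2]>>COB(OC)[c:4]1[o:1][n:8][c:9](Cl)[cH:2]1`. The methyl member pairs `C[C:9]#[N+:8][O-:1]` with the same partner, `[CH:2]#[C:4]B(OC)OC`, and gives `COB(OC)[c:4]1[cH:2][c:9](C)[n:8][o:1]1`. In both, the varied group sits directly on C9, an atom that gains a bond: C9-C2 forms. The boron group sits on C4, the alkyne carbon that O1 attaches to as O1-C4 forms, and C2 carries a hydrogen. The change stands on a reacting atom itself. Two bonds form and a five-membered ring closes.

What could you expect before any energy is known? From the structures one would expect the boronate ester to make the alkyne electron-poor, so that the filled orbital of the dipole and the empty orbital of the alkyne should matter most. Methyl on C9 would then help by raising that filled orbital, while chlorine would hurt by pulling it down. The forecaster reasoned that chlorine would also lower the empty orbital of the dipole and reduce its distortion cost. The forecaster judged that these halogen effects would outweigh the donor effect of methyl. The forecaster concluded that the chloro member would have the lower barrier and guessed a size for the gap.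

Now for the energies: unless something else is named, barriers are counted from the separated molecules and given in electronic energy, in the gas phase, at ωB97M-V/def2-TZVP//B3LYP-D3(BJ)/def2-SVP. On the direction of the effect, the blind forecast that the chloro member would have the lower barrier holds: the barrier in electronic energy above the separated molecules at ωB97M-V/def2-TZVP//B3LYP-D3(BJ)/def2-SVP in the gas phase for the methyl member, 11.7 kcal/mol, is higher than that for the chloro member, 7.2 kcal/mol. The size of the gap comes next: the blind forecast of 2.0 kcal/mol for the gap by which the chloro member would lie below the other, both barriers taken in electronic energy above the separated molecules at ωB97M-V/def2-TZVP//B3LYP-D3(BJ)/def2-SVP in the gas phase, came out 2.5 kcal/mol too small. With chlorine on C9, the barrier in electronic energy above the separated molecules at ωB97M-V/def2-TZVP//B3LYP-D3(BJ)/def2-SVP in the gas phase of the chloro member lies 4.5 kcal/mol below that of the methyl member.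

Now look at each transition state, bond by bond. The bond orders are of Wiberg's kind, in the IAO basis, at B3LYP-D3(BJ)/def2-SVP. The group was changed on C9. The bond to ask about is C9-C2, then O1-C4, and then how evenly the two move. The two members are about the same in the mean share of their change in bond order that the two forming bonds have made, the share of its change in bond order that C9-C2 has made, the share of its change in bond order that O1-C4 has made and the synchronicity, all at the transition state. For the place of the saddle point on the path, the transition state is early in both members.

Where does the path end? The reaction energy in electronic energy between the separate, relaxed molecules of the two sides at ωB97M-V/def2-TZVP//B3LYP-D3(BJ)/def2-SVP in the gas phase for the methyl member, -80.1 kcal/mol, is higher than that for the chloro member, -91.5 kcal/mol.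

One further pair of barriers is worth a look. The barrier in electronic energy above the separated molecules at B3LYP-D3(BJ)/def2-SVP in the gas phase for the chloro member, 1.9 kcal/mol, is lower than that for the methyl member, 6.5 kcal/mol.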